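`C=[C:8](/[N:7]=[CH:9]\C)[CH2:2][NH2:4]>>[NH:4]=[CH2:2].C=[C:8]=[N:7][CH2:9]C`

As drawn, the reactant is one chain: the internal carbon of a terminal alkene bears an aminomethyl group and the nitrogen of an ethylidene imine. One bond forms and two bonds break: C9-H4 forms, N4-H4 breaks, C2-C8 breaks. The drawing then shows two molecules, methanimine `C=N` and an ethyl-substituted ketenimine `C=C=NCC`. The reacting atoms form a ring of six atoms at the transition state.

For the two fragments parted at C2-C8, at the product end of the path the product molecules lie side by side in one complex.

The IAO charges on the named atoms, at B3LYP-D3(BJ)/def2-SVP, in e, each at the reactant end of the path, at the transition state and at the product end: H4 0.23, 0.19, 0.16; N4 -0.54, -0.40, -0.40; C2 -0.13, -0.14, -0.08; C8 0.10, 0.11, 0.19; N7 -0.25, -0.20, -0.22; C9 0.05, -0.10, -0.12.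

C9 is the imine carbon of the ethylidene group, with a methyl group on one side and N7 on the other, and it is the atom that receives H4. In the calculation, among the named atoms C9 has become more negative by 0.15 e on the way to the transition state, more than any other.

N4 is the nitrogen of the amino group, bonded to the methylene carbon C2 and to H4. The computed charges show that on the way to the transition state N4 has become more positive by 0.14 e: the largest such shift among the named atoms.

By the transition state the larger part of the shift in charge on the named atoms has taken place.

Bond by bond, the Wiberg order (IAO basis, at B3LYP-D3(BJ)/def2-SVP) at the reactant end of the path, the transition state, the product end: C9-H4 0.00, 0.44, 0.92; N4-H4 0.93, 0.46, 0.01; C2-C8 0.98, 0.33, 0.00; C2-N4 1.03, 1.54, 2.04; C8-N7 1.09, 1.69, 2.09; C9-N7 1.90, 1.27, 0.98.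

C2-C8 joins the aminomethyl carbon to the substituted alkene carbon, and C9-H4 is the new bond at the imine carbon. By the computed orders, among the bonds that form or break the one furthest along at the transition state is C2-C8, which breaks, at 66% of its change in bond order; the one least far along is C9-H4, which forms, at 48%.

The Wiberg orders of an atom's own changing bonds, summed at the reactant end of the path, then at the transition state, then at the product end: C9 (C9-H4 and C9-N7): 1.90, 1.71, 1.90, with its lowest value at the transition state; N4 (N4-H4 and C2-N4): 1.96, 2.00, 2.05, with less than 0.10 between the three.

For the passage of H4 from the amino nitrogen to the imine carbon, with the chain parting at C2-C8, the calculation gives a 62.1 kcal/mol barrier in electronic energy above the minimum at the reactant end of the path at ωB97M-V/def2-TZVP//B3LYP-D3(BJ)/def2-SVP in the gas phase.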